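A: On seeing the structures, the forecaster thought of a cycloreversion in one pericyclic motion: the unsaturated six-membered lactone should split into a conjugated diene and carbon dioxide.

B: Read me the structures first. What does the drawing of `N#Cc1cccc([C:5]2=[CH:8][CH2:4][C:9](=O)[O:3][CH2:2]2)c1>>N#Cc1cccc([C:5]([CH:8]=[CH2:4])=[CH2:2])c1.O=[C:9]=[O:3]` give?

A: The ring of `N#Cc1cccc([C:5]2=[CH:8][CH2:4][C:9](=O)[O:3][CH2:2]2)c1` has six members. Going round it, one meets C5, C8, C4, C9, O3 and C2. C5 bears the aryl ring with its cyano group, C9 is the carbonyl carbon, and a double bond joins C5 and C8. Two bonds break, C4-C9 and C2-O3. C4-C8 rises to a double bond, C5-C2 rises to a double bond, and C8-C5 drops to a single bond. O3-C9 gains double-bond character. What leaves is `O=C=O`, and the diene `C=CC(=C)c1cccc(C#N)c1` remains.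

B: What did the forecaster make of the two breaking bonds?

A: It reasoned that the aryl group on C5 would assist the carbon-oxygen cleavage. The developing double bond between C5 and C2 should become a styrene-like unit conjugated with the ring. The forecaster expected the carbon-carbon bond to break with less help, and it reasoned that C9 would simply relax toward linear carbon dioxide. Both bonds should be clearly stretched at the saddle point.

B: And the look of that saddle point?

A: The forecaster reasoned that the stability of carbon dioxide and of the diene should keep the saddle point from being late. It judged that both bonds would already be clearly elongated and that the transition state would be central.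

B: And the height of the climb?

A: The forecaster reasoned that cycloreversions of this kind should demand heating. It expected the aryl conjugation at C5 to pull the barrier down slightly.

B: Then on to the calculation. Start with the carbon-carbon bond.

A: The optimised structures have C4-C9 at 1.52 Å at the reactant end of the path and then C4-C9 at 1.82 Å at the transition state. The forecast of 2.25 Å for C4-C9 came out 0.43 Å too long.

B: The carbon-oxygen bond?

A: Here the calculation has C2-O3 at 1.43 Å at the reactant end of the path and then C2-O3 at 2.13 Å at the transition state. The forecast of 2.05 Å for C2-O3 came out 0.08 Å too short, which counts as a hit. For the next question, by bond order is meant the Wiberg bond order in the IAO basis, by charge the IAO charge, at B3LYP-D3(BJ)/def2-SVP.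

B: How far have the bonds come at the saddle point?

A: The two bonds that break show C4-C9 with a bond order of 0.57 at the transition state and C2-O3 with a bond order of 0.31.

B: And the four others?

A: The diene skeleton has C4-C8 with a bond order of 1.34, C5-C2 with a bond order of 1.45 and C8-C5 with a bond order of 1.36. The departing unit has O3-C9 with a bond order of 1.52.

B: What does that come to as progress?

A: C4-C9 has made 41% of its change in bond order, and C2-O3 has made 68% of its change in bond order. On average the two breaking bonds stand at 54% of their change in bond order, and the saddle point has a synchronicity of 0.75 at the transition state. The blind forecast that the transition state would be central holds: the saddle point is central.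

B: What do the charges on the two atoms of the departing unit do?

A: O3 has -0.33 e on O3 at the reactant end of the path, then -0.42 e on O3 at the transition state. C9 has 0.52 e on C9 at the reactant end of the path, then 0.54 e on C9 at the transition state.

B: Now the energy. What is the convention?

A: Unless something else is named, an energy here is an electronic energy with zero-point energy at ωB97M-V/def2-TZVP on geometries from B3LYP-D3(BJ)/def2-SVP in the gas phase, and a barrier is counted from the minimum at the reactant end of the path.

B: Does a continuum medium move the climb?

A: Going from the gas phase to a conductor-like polarizable continuum model of acetonitrile at B3LYP-D3(BJ)/def2-SVP, in electronic energy, lowers the barrier, counted from the reactant at its lowest located minimum, by 1.3 kcal/mol. Going from the gas phase to the SMD (solvation model based on density) continuum model of toluene at B3LYP-D3(BJ)/def2-SVP, in electronic energy, moves the barrier, counted from the reactant at its lowest located minimum, by 0.1 kcal/mol, which counts as about the same.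

B: And the height itself?

A: In the calculation, on the geometries optimised at B3LYP-D3(BJ)/def2-SVP, the saddle point's and those of the minima on both sides, the barrier in electronic energy with zero-point energy above the minimum at the reactant end of the path in the gas phase comes to 38.7 kcal/mol at B3LYP-D3(BJ)/def2-SVP, 44.1 kcal/mol at M06-2X/6-311+G(d,p), 46.8 kcal/mol at M06-2X/6-31G(d), 43.0 kcal/mol at ωB97X-D/def2-TZVP and 43.7 kcal/mol at ωB97M-V/def2-TZVP. The blind forecast of 34.0 kcal/mol for the barrier in electronic energy with zero-point energy above the minimum at the reactant end of the path at ωB97M-V/def2-TZVP//B3LYP-D3(BJ)/def2-SVP in the gas phase came out 9.7 kcal/mol too low.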